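`Fc1ccc([C:5]#[N+:7][CH2-:2])cc1.FC(F)(F)[C:3]#[N:9]`

Reacting atoms, straight off the drawing: C5 carries a para-fluorophenyl ring, C3 carries a trifluoromethyl group, C2 is a methylene end with two hydrogens, and N9 is the bare terminal nitrogen of the cyano group. The step as drawn: `Fc1ccc([C:5]#[N+:7][CH2-:2])cc1.FC(F)(F)[C:3]#[N:9]>>Fc1ccc([C:5]2=[N:7][CH2:2][N:9]=[C:3]2C(F)(F)F)cc1`. The step drawn here, read from left to right, is a 1,3-dipolar cycloaddition of a nitrile ylide to a cyano group.

On the left stand two separate molecules. The ylide is a chain of three heavy atoms, with C5 triple-bonded to N7 and N7 singly bonded to C2. Its formal charges are plus on N7 and minus on C2. The partner is trifluoroacetonitrile, which has no formal charges, and its reacting unit is the C3-N9 triple bond. On the right stands one neutral molecule, with the para-fluorophenyl ring and the trifluoromethyl group both attached to a five-membered ring of three carbons and two nitrogens.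

Two bonds form. C5-C3 is a new carbon-carbon bond, joining the carbon that bears the aryl ring to the carbon that bears the trifluoromethyl group. C2-N9 is a new carbon-nitrogen bond, joining the methylene end of the ylide to the nitrile nitrogen. No atom is lost, and no drawn connection is gone outright. What disappears is triple bonding: C3-N9, triple in the nitrile, stands as a double bond in the product, and the triple bond between C5 and N7 in the ylide is also drawn double there. The formal charges on N7 and C2 are gone on the product side.

Each reaction energy is the difference between the separate, relaxed molecules of the two sides: what the product side has, less what the reactant side has; a single level serves throughout, B3LYP-D3(BJ)/def2-SVP in the gas phase, for geometries and harmonic frequencies too; throughout this class two molecules become one; free energies are for ideal gases at 298.15 K, each species at 1 atm. This step has an electronic reaction energy of -70.4 kcal/mol; in free energy it stands at -51.5 kcal/mol: a correction of +18.9 kcal/mol. Two molecules end as one, so free motion has turned into vibration: the entropy term alone comes to +15.0 kcal/mol; the remaining +3.9 kcal/mol of the correction comes from zero-point energy and thermal enthalpy. For the 22,021 computed steps of whatever class in which two molecules become one, the largest with 28 non-hydrogen atoms, the corrections centre on a median of +18.1 kcal/mol, with four in five between +16.1 kcal/mol and +19.7 kcal/mol; without a class to go by, the estimate is the electronic reaction energy plus 18.1 kcal/mol, give or take 2.0 kcal/mol. That margin comes from the classes counted, most of them cycloadditions, and does not hold for every class: many steps that join two molecules add only about 15 kcal/mol. Among 39 counted steps of this class the median correction is +18.8 kcal/mol; +18.3 kcal/mol to +19.8 kcal/mol holds four in five; this step lies inside that range. The reaction energy in free energy of a further step of this class is estimated by its electronic reaction energy plus 18.8 kcal/mol, the margin being 1.0 kcal/mol, that range's farthest reach from its median; both margins are on the correction between the two kinds of energy, neither on the level's own error. For this step the coarser estimate is -52.3 kcal/mol, the computed value -51.5 kcal/mol: 0.8 kcal/mol away, inside the coarser rule's margin of 2.0 kcal/mol. With the class's median instead, -70.4 kcal/mol plus 18.8 kcal/mol makes -51.6 kcal/mol, 0.1 kcal/mol away from the computed -51.5 kcal/mol, inside the class's margin of 1.0 kcal/mol; of the two the class's rule lands nearer.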